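The forecaster saw the structures and the bonds that change, along with the level and the medium; every number of the calculation stayed hidden from it. The step as drawn is `Fc1cccc([CH2:7][OH:5])c1.C[N:1]=[CH2:9]>>Fc1cccc([CH:7]=[O:5])c1.C[NH:1][CH3:9]`. The step drawn here, read from left to right, is an uncatalysed transfer of two hydrogens from an alcohol to an imine. Partner A is `[OH:5][CH2:7]c1cccc(F)c1`, which bears H7, O5, H5 and C7, and partner B is `[CH2:9]=[N:1]C`, which bears N1 and C9. The drawing alone settles which bonds are involved: H7-C7 and O5-H5 break, while H7-C9 and H5-N1 form. C7-O5 rises to a double bond, and C9-N1 drops to a single bond. H7 thus passes from carbon to carbon, and H5 passes from oxygen to nitrogen. What the drawing leaves open has to be asked one item at a time: what the step costs, where H5 sits at the transition state, and how far the whole change has gone there.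

The forecaster reasoned that the move of H7 should be the hard part of the step. It argued that a neutral cyclic transfer with no metal and no charged catalyst should be costly. It reasoned that two strong bonds would be breaking at once with only partial compensation from the forming bonds. H5 should sit in a roughly symmetric place between O5 and N1, and the forecaster pictured it slightly closer to O5. The forecaster judged the whole reaction to be close to thermoneutral, and it concluded that the transition state should be central.

Now to the cost, and the terms of any energy have to be fixed beforehand: unless something else is named, barriers are counted from the separated molecules and given in electronic energy, in the gas phase, at ωB97M-V/def2-TZVP//B3LYP-D3(BJ)/def2-SVP. A first figure is a 15.6 kcal/mol barrier at B3LYP-D3(BJ)/def2-SVP in the gas phase, in electronic energy, above the separated molecules. The figure to weigh is a 26.7 kcal/mol barrier at ωB97M-V/def2-TZVP//B3LYP-D3(BJ)/def2-SVP in the gas phase, in electronic energy, above the separated molecules. The blind forecast of 33.0 kcal/mol for the barrier in electronic energy above the separated molecules at ωB97M-V/def2-TZVP//B3LYP-D3(BJ)/def2-SVP in the gas phase came out 6.3 kcal/mol too high. What separates the two sides of the equation? The calculation has a -9.6 kcal/mol reaction energy at ωB97M-V/def2-TZVP//B3LYP-D3(BJ)/def2-SVP in the gas phase, in electronic energy, between the separate, relaxed molecules of the two sides. At this level the reaction lies further downhill than the forecaster's guess of close to thermoneutral. And which partner pays for reaching the transition state? The electronic distortion energy of partner A at B3LYP-D3(BJ)/def2-SVP in the gas phase, 54.9 kcal/mol, is larger than that of partner B, 8.1 kcal/mol. Against that stands an electronic interaction energy of -47.3 kcal/mol between the two distorted partners at the transition state at B3LYP-D3(BJ)/def2-SVP in the gas phase.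

Where, then, is H5? Two lengths are needed, each with its reference. The hydroxyl bond begins with O5-H5 measuring 0.98 Å at the reactant end of the path, and the optimised transition state has O5-H5 measuring 1.32 Å at the transition state. The forecast of 1.20 Å for O5-H5 came out 0.12 Å too short. For the bond to nitrogen, the reference is H5-N1 measuring 1.02 Å at the product end of the path, set beside H5-N1 measuring 1.16 Å at the transition state. The forecast of 1.30 Å for H5-N1 came out 0.14 Å too long. The other hydrogen needs its lengths too, and the same structure has H7-C7 measuring 1.27 Å and H7-C9 measuring 1.53 Å.

Two further measures need defining here: by bond order is meant the Wiberg bond order in the IAO basis, by charge the IAO charge, at B3LYP-D3(BJ)/def2-SVP. Has charge passed between the partners? Partner B has given up 0.03 e of charge at the transition state, and partner A has taken up 0.03 e of charge at the transition state. How does the path run? Along the path the bonds change in one stage. What remains is the position of the transition state along that path, and each bond must be asked in turn. O5-H5 has made 59% of its change in bond order at the transition state, and H5-N1 has made 58% of its change in bond order. For the carbon side, H7-C7 has made 36% of its change in bond order, and H7-C9 has made 34% of its change in bond order. On average the four forming and breaking bonds stand at 47% of their change in bond order, and the calculation adds a synchronicity of 0.83 at the transition state. The blind forecast that the transition state would be central holds: the transition state is central.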